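`[CH2:6]=[O+:4][O-:8].CC(C)(C)[CH:3]=[CH2:9]`

What does exchanging the tert-butyl group on C3 for a 3-(trifluoromethyl)phenyl group do to the barrier and the transition state of this cycloaddition? The tert-butyl member is drawn as `[CH2:6]=[O+:4][O-:8].CC(C)(C)[CH:3]=[CH2:9]>>CC(C)(C)[C@@H:3]1[CH2:6][O:4][O:8][CH2:9]1`, and the 3-(trifluoromethyl)phenyl member as `[CH2:6]=[O+:4][O-:8].FC(F)(F)c1cccc([CH:3]=[CH2:9])c1>>FC(F)(F)c1cccc([C@H:3]2[CH2:6][O:4][O:8][CH2:9]2)c1`. C6-C3 forms and O8-C9 forms, while C6-O4 and C3-C9 each drop to a single bond. The varied group sits directly on C3, an atom that gains a bond, and C9 is a methylene end with no group on it. In one member C3 is bonded to a quaternary carbon, in the other to a ring carbon. The trifluoromethyl group stands further off, at the meta position of that ring.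

From these structures the forecaster reasoned that the barrier would depend on how well the alkene could give electron density to the forming bond at C3. The forecaster expected the ring to help the transition state through conjugation, and it judged that the meta trifluoromethyl group would dampen this only in part. The forecaster expected the tert-butyl group to offer weak donation and no conjugation, and it thought that this group would push the dipole outward near C3. The forecaster concluded that the aryl member would have the lower barrier, and it guessed a size for the gap.

Energies are given in electronic energy at ωB97M-V/def2-TZVP//B3LYP-D3(BJ)/def2-SVP in the gas phase, unless something else is named, and a barrier is counted from the separated molecules. As to the order of the two members, the blind forecast that the 3-(trifluoromethyl)phenyl member would have the lower barrier holds: the barrier in electronic energy above the separated molecules at ωB97M-V/def2-TZVP//B3LYP-D3(BJ)/def2-SVP in the gas phase for the 3-(trifluoromethyl)phenyl member, -3.9 kcal/mol, is lower than that for the tert-butyl member, -0.2 kcal/mol. The blind forecast of 3.0 kcal/mol for the gap by which the 3-(trifluoromethyl)phenyl member would lie below the other, both barriers taken in electronic energy above the separated molecules at ωB97M-V/def2-TZVP//B3LYP-D3(BJ)/def2-SVP in the gas phase, came out 0.7 kcal/mol too small, which counts as a hit. Stated from one member to the other, the barrier in electronic energy above the separated molecules at ωB97M-V/def2-TZVP//B3LYP-D3(BJ)/def2-SVP in the gas phase of the 3-(trifluoromethyl)phenyl member lies 3.7 kcal/mol below that of the tert-butyl member.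

Now the exo transition states, where the charges are IAO charges and the bond orders are of Wiberg's kind, in the IAO basis, at B3LYP-D3(BJ)/def2-SVP. The bond to ask about is C6-C3, at the carbon that carries the varied group, with O8-C9 as its partner. At the transition state of the tert-butyl member, C6-C3 and O8-C9 are about equally far along, and O8-C9 and C6-C3 are about equally far along at the transition state of the 3-(trifluoromethyl)phenyl member. The transition state is early in both members. The two members are about the same in the mean share of their change in bond order that the two forming bonds have made, the charge on C6, the charge on O8, the charge on C3 and the synchronicity, all at the transition state. The methylene end C9 carries a charge of -0.22 e on C9 at the transition state of the tert-butyl member, beside a charge of -0.20 e on C9 at the transition state of the 3-(trifluoromethyl)phenyl member. Where the step ends, the reaction energy in electronic energy between the separate, relaxed molecules of the two sides at ωB97M-V/def2-TZVP//B3LYP-D3(BJ)/def2-SVP in the gas phase for the tert-butyl member, -70.0 kcal/mol, and that for the 3-(trifluoromethyl)phenyl member, -69.0 kcal/mol, are about the same. Finally, the barrier in electronic energy above the separated molecules at B3LYP-D3(BJ)/def2-SVP in the gas phase for the tert-butyl member, -3.7 kcal/mol, is higher than that for the 3-(trifluoromethyl)phenyl member, -6.8 kcal/mol.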